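A: In the reactant `N#CC[C@H:1]1[CH:9]=[CH:3][CH2:2][S@@:4](=O)[O:7]1`, C1 carries a cyanomethyl group and is bonded to O7, C2 is a methylene bonded to S4, and S4 also bears an oxygen outside the six-membered ring.

B: And what is drawn as the step?

A: The reaction as drawn is `N#CC[C@H:1]1[CH:9]=[CH:3][CH2:2][S@@:4](=O)[O:7]1>>N#CC/[CH:1]=[CH:9]\[CH:3]=[CH2:2].O=[S:4]=[O:7]`

A: As drawn, from left to right, this step is a retro-hetero-Diels-Alder loss of sulfur dioxide from a sultine to a diene.

B: Which bonds change?

A: C1-O7 and C2-S4 break. C9-C1 rises to a double bond, C2-C3 rises to a double bond, and C3-C9 drops to a single bond. O7-S4 gains double-bond character in the departing sulfur dioxide. The transition state is exo, with a ring of six reacting atoms.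

B: What would one have said before any calculation?

A: The forecaster reasoned that sultines should fall apart readily, being kinetic adducts of dienes and sulfur dioxide. It reasoned that the products should lie above the reactant in electronic energy by the net bonding lost. That cost should be offset by the conjugated diene and the sulfur-oxygen double bond regained.

B: Then the numbers need a common footing.

A: Unless something else is named, an energy here is an electronic energy at ωB97M-V/def2-TZVP on geometries from B3LYP-D3(BJ)/def2-SVP in the gas phase, and a barrier is counted from the reactant at its lowest located minimum.

B: How high is the step on that footing?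

A: The calculation arrives at a barrier in electronic energy above the reactant at its lowest located minimum at ωB97M-V/def2-TZVP//B3LYP-D3(BJ)/def2-SVP in the gas phase that comes to 31.5 kcal/mol. The blind forecast of 21.0 kcal/mol for the barrier in electronic energy above the reactant at its lowest located minimum at ωB97M-V/def2-TZVP//B3LYP-D3(BJ)/def2-SVP in the gas phase was 10.5 kcal/mol too low.

B: Take the kinds of energy in turn, starting with zero-point energy.

A: Next comes a barrier in electronic energy with zero-point energy above the reactant at its lowest located minimum at ωB97M-V/def2-TZVP//B3LYP-D3(BJ)/def2-SVP in the gas phase that comes to 29.8 kcal/mol.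

B: Enthalpy?

A: There the saddle point stands at a barrier in enthalpy above the reactant at its lowest located minimum at ωB97M-V/def2-TZVP//B3LYP-D3(BJ)/def2-SVP in the gas phase that comes to 30.0 kcal/mol.

B: And free energy?

A: The harmonic treatment yields a barrier in free energy (harmonic, 1 atm) above the reactant at its lowest located minimum at ωB97M-V/def2-TZVP//B3LYP-D3(BJ)/def2-SVP in the gas phase that comes to 29.8 kcal/mol.

B: What is the treatment of low modes after Grimme?

A: Each vibration's entropy lies between that of a harmonic oscillator and that of a free rotor, the softer the vibration the closer to the rotor, while zero-point energy and enthalpy stay harmonic.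

B: What does it give for this step?

A: The step then has a barrier in free energy (low modes after Grimme, 1 atm) above the reactant at its lowest located minimum at ωB97M-V/def2-TZVP//B3LYP-D3(BJ)/def2-SVP in the gas phase that comes to 29.8 kcal/mol.

B: And the standard state?

A: The molar state gives a barrier in free energy (harmonic, 1 M) above the reactant at its lowest located minimum at ωB97M-V/def2-TZVP//B3LYP-D3(BJ)/def2-SVP in the gas phase that comes to 29.8 kcal/mol, and beside it stands a barrier in free energy (low modes after Grimme, 1 M) above the reactant at its lowest located minimum at ωB97M-V/def2-TZVP//B3LYP-D3(BJ)/def2-SVP in the gas phase that comes to 29.8 kcal/mol.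

B: Is there a second starting point?

A: The minimum at the reactant end of the path is one, with a barrier in electronic energy above the minimum at the reactant end of the path at ωB97M-V/def2-TZVP//B3LYP-D3(BJ)/def2-SVP in the gas phase that comes to 29.8 kcal/mol.

B: Where does the step lead?

A: The path has a 7.3 kcal/mol reaction energy in electronic energy between the minima at the two ends of the path at B3LYP-D3(BJ)/def2-SVP in the gas phase. The step also shows a 4.6 kcal/mol reaction energy in electronic energy between the minima at the two ends of the path at ωB97M-V/def2-TZVP//B3LYP-D3(BJ)/def2-SVP in the gas phase. The products come to an 8.3 kcal/mol reaction energy in electronic energy between the separate, relaxed molecules of the two sides at ωB97M-V/def2-TZVP//B3LYP-D3(BJ)/def2-SVP in the gas phase. The blind forecast of 10.0 kcal/mol for the reaction energy in electronic energy between the separate, relaxed molecules of the two sides at ωB97M-V/def2-TZVP//B3LYP-D3(BJ)/def2-SVP in the gas phase was 1.7 kcal/mol too high, which counts as a hit.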